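`Br[c:2]1[cH:3][cH:5]o[cH:9]1.CO/[CH:7]=[CH:1]/C=O`

Before any energy is quoted, it has to be clear which bonds are at stake. C5-C7 forms and C9-C1 forms; these are the two new bonds. The remaining changes can be read off the drawn structures. C3-C2 rises to a double bond. C5-C3 drops to a single bond, C2-C9 drops to a single bond, and C7-C1 drops to a single bond.

The two molecules are `Br[c:2]1[cH:3][cH:5]o[cH:9]1`, a five-membered ring with one oxygen atom and with bromine on C2, and `CO/[CH:7]=[CH:1]/C=O`, an open chain in which C7 bears the methoxy group and C1 bears the aldehyde group. C5 and C9 are the two ring carbons next to the oxygen atom. The product `CO[C@H:7]1[C@@H:5]2O[C@@H:9]([C:2](Br)=[CH:3]2)[C@@H:1]1C=O` keeps that oxygen atom as a bridge between C5 and C9, and bromine stays on C2. At the saddle point the reacting atoms form a ring of six atoms; its shape is exo, with s-cis for the chain.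

What must be fixed before a barrier can be named at all? A convention: the level is B3LYP-D3(BJ)/def2-SVP in the gas phase and the energies are given in electronic energy, unless something else is named; a barrier is counted from the separated molecules.

How high is the saddle point on the geometry's own terms? The optimisation leads to a 23.5 kcal/mol barrier in electronic energy above the separated molecules at B3LYP-D3(BJ)/def2-SVP in the gas phase. And what is left once the product has relaxed? Here the calculation finds a reaction energy of -1.7 kcal/mol in electronic energy between the separate, relaxed molecules of the two sides at B3LYP-D3(BJ)/def2-SVP in the gas phase.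

How much of such a number belongs to the molecule, and how much to the choice of method? The optimised structures stay as they are throughout; only the energy is evaluated anew on them.

What comes out when the name of the level carries no dispersion term? The evaluation yields a 32.6 kcal/mol barrier in electronic energy above the separated molecules at B3LYP/6-31G(d)//B3LYP-D3(BJ)/def2-SVP in the gas phase, and going from B3LYP-D3(BJ)/def2-SVP to B3LYP/6-31G(d)//B3LYP-D3(BJ)/def2-SVP, in electronic energy in the gas phase, raises the barrier, counted from the separated molecules, by 9.1 kcal/mol. The two sides are then separated by a reaction energy of 4.5 kcal/mol in electronic energy between the separate, relaxed molecules of the two sides at B3LYP/6-31G(d)//B3LYP-D3(BJ)/def2-SVP in the gas phase.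

What does the same basis set give with the dispersion term back in the name? The answer is a 22.6 kcal/mol barrier in electronic energy above the separated molecules at B3LYP-D3(BJ)/6-31G(d)//B3LYP-D3(BJ)/def2-SVP in the gas phase; going from B3LYP-D3(BJ)/def2-SVP to B3LYP-D3(BJ)/6-31G(d)//B3LYP-D3(BJ)/def2-SVP, in electronic energy in the gas phase, moves the barrier, counted from the separated molecules, by 0.9 kcal/mol, which counts as about the same. Alongside it stands a reaction energy of -4.0 kcal/mol in electronic energy between the separate, relaxed molecules of the two sides at B3LYP-D3(BJ)/6-31G(d)//B3LYP-D3(BJ)/def2-SVP in the gas phase.

Next in line, on that basis set again, is a level of another name. It puts the saddle point at a 22.8 kcal/mol barrier in electronic energy above the separated molecules at M06-2X/6-31G(d)//B3LYP-D3(BJ)/def2-SVP in the gas phase, and going from B3LYP-D3(BJ)/def2-SVP to M06-2X/6-31G(d)//B3LYP-D3(BJ)/def2-SVP, in electronic energy in the gas phase, moves the barrier, counted from the separated molecules, by 0.7 kcal/mol, which counts as about the same. For the two sides it returns a reaction energy of -8.7 kcal/mol in electronic energy between the separate, relaxed molecules of the two sides at M06-2X/6-31G(d)//B3LYP-D3(BJ)/def2-SVP in the gas phase.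

One level remains. Its result is a 23.1 kcal/mol barrier in electronic energy above the separated molecules at PBE0-D3(BJ)/def2-TZVP//B3LYP-D3(BJ)/def2-SVP in the gas phase, with a reaction energy of -6.9 kcal/mol in electronic energy between the separate, relaxed molecules of the two sides at PBE0-D3(BJ)/def2-TZVP//B3LYP-D3(BJ)/def2-SVP in the gas phase. As for the shift, going from B3LYP-D3(BJ)/def2-SVP to PBE0-D3(BJ)/def2-TZVP//B3LYP-D3(BJ)/def2-SVP, in electronic energy in the gas phase, moves the barrier, counted from the separated molecules, by 0.3 kcal/mol, which counts as about the same.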